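Look at what you have been given: `CC[C:8](=[O:3])/[C:1](COC)=[C:4](/C)[O:5][C:6](C)=O>>CC/[C:8]([O:3][C:6](C)=O)=[C:1](\COC)[C:4](C)=[O:5]`. What do you see first? C8 carries an ethyl group and the ketone oxygen O3. C1, its neighbour, carries a methoxymethyl group. C4 carries a methyl group and the oxygen O5, and O5 in turn carries C6, the carbonyl carbon of an acetyl group.

As drawn, from left to right, this step is a 1,5-shift of an acyl group between the two oxygens of an enol ester of a 1,3-dicarbonyl compound.

Follow the atoms and you can read the changes straight off the drawing. The bond O3-C6 forms and the bond O5-C6 breaks. C8-C1 rises to a double bond, and C1-C4 drops to a single bond. O3-C8 drops to a single bond, and C4-O5 rises to a double bond.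

What would you guess from those structures alone? The forecaster reasoned that the acetyl group had to swing across a cyclic transition state. It reasoned that the nearby groups were all weakly donating alkyl-type groups. It expected neither oxygen to be especially activated. The forecaster expected the usual cost of an uncatalysed acyl shift between oxygens, somewhat reduced by a preorganised geometry. The forecaster reasoned that the two sides were enol esters of the same dicarbonyl compound. It expected them to lie close in energy, with the product marginally lower.

Now for the numbers. Unless something else is named, an energy here is an electronic energy at ωB97M-V/def2-TZVP on geometries from B3LYP-D3(BJ)/def2-SVP in the gas phase, and a barrier is counted from the reactant at its lowest located minimum. How high is the pass, then? The calculation finds a barrier in electronic energy above the reactant at its lowest located minimum at ωB97M-V/def2-TZVP//B3LYP-D3(BJ)/def2-SVP in the gas phase that comes to 14.6 kcal/mol. The blind forecast of 28.0 kcal/mol for the barrier in electronic energy above the reactant at its lowest located minimum at ωB97M-V/def2-TZVP//B3LYP-D3(BJ)/def2-SVP in the gas phase came out 13.4 kcal/mol too high.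

That same saddle point carries other numbers too, so which one do you quote? Keep the geometries and change only the kind of energy. With zero-point energy on the books you have a barrier in electronic energy with zero-point energy above the reactant at its lowest located minimum at ωB97M-V/def2-TZVP//B3LYP-D3(BJ)/def2-SVP in the gas phase that comes to 14.2 kcal/mol. Enthalpy gives a barrier in enthalpy above the reactant at its lowest located minimum at ωB97M-V/def2-TZVP//B3LYP-D3(BJ)/def2-SVP in the gas phase that comes to 13.7 kcal/mol.

The free energy of activation is the gap in free energy between the saddle point and the reactant minimum, with thermal and entropic terms included.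

The harmonic treatment gives a barrier in free energy (harmonic, 1 atm) above the reactant at its lowest located minimum at ωB97M-V/def2-TZVP//B3LYP-D3(BJ)/def2-SVP in the gas phase that comes to 15.4 kcal/mol. Change the standard state and you read a barrier in free energy (harmonic, 1 M) above the reactant at its lowest located minimum at ωB97M-V/def2-TZVP//B3LYP-D3(BJ)/def2-SVP in the gas phase that comes to 15.4 kcal/mol. Treat the low modes after Grimme and you have a barrier in free energy (low modes after Grimme, 1 atm) above the reactant at its lowest located minimum at ωB97M-V/def2-TZVP//B3LYP-D3(BJ)/def2-SVP in the gas phase that comes to 15.0 kcal/mol. Both changes at once yield a barrier in free energy (low modes after Grimme, 1 M) above the reactant at its lowest located minimum at ωB97M-V/def2-TZVP//B3LYP-D3(BJ)/def2-SVP in the gas phase that comes to 15.0 kcal/mol.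

What about the level of theory? With the saddle point and the minima on both sides kept as optimised at B3LYP-D3(BJ)/def2-SVP, the barrier in electronic energy above the reactant at its lowest located minimum in the gas phase comes to 13.5 kcal/mol at B3LYP-D3(BJ)/def2-SVP, 12.6 kcal/mol at B3LYP/6-31G(d), 16.6 kcal/mol at M06-2X/def2-TZVP, 14.6 kcal/mol at ωB97X-D/def2-TZVP and 14.6 kcal/mol at ωB97M-V/def2-TZVP. Take the departures one by one. Going from B3LYP-D3(BJ)/def2-SVP to B3LYP/6-31G(d)//B3LYP-D3(BJ)/def2-SVP, in electronic energy in the gas phase, moves the barrier, counted from the reactant at its lowest located minimum, by 0.9 kcal/mol, which counts as about the same. Next, going from B3LYP-D3(BJ)/def2-SVP to M06-2X/def2-TZVP//B3LYP-D3(BJ)/def2-SVP, in electronic energy in the gas phase, raises the barrier, counted from the reactant at its lowest located minimum, by 3.1 kcal/mol. Finally, going from B3LYP-D3(BJ)/def2-SVP to ωB97X-D/def2-TZVP//B3LYP-D3(BJ)/def2-SVP, in electronic energy in the gas phase, raises the barrier, counted from the reactant at its lowest located minimum, by 1.1 kcal/mol.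

Where does the step lead? The path ends with a reaction energy in electronic energy between the minima at the two ends of the path at ωB97M-V/def2-TZVP//B3LYP-D3(BJ)/def2-SVP in the gas phase that comes to -2.0 kcal/mol. A second figure for the same ends is a reaction energy in electronic energy between the minima at the two ends of the path at B3LYP-D3(BJ)/def2-SVP in the gas phase that comes to -2.2 kcal/mol. The separate molecules give a reaction energy in electronic energy between the separate, relaxed molecules of the two sides at ωB97M-V/def2-TZVP//B3LYP-D3(BJ)/def2-SVP in the gas phase that comes to 0.5 kcal/mol. The blind forecast of -1.0 kcal/mol for the reaction energy in electronic energy between the separate, relaxed molecules of the two sides at ωB97M-V/def2-TZVP//B3LYP-D3(BJ)/def2-SVP in the gas phase came out 1.5 kcal/mol too low, which counts as a hit.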